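The groups on the reacting atoms can be read straight off the drawing: `Br[C:1]([CH:9]=[CH2:4])=[CH2:3].c1csc([CH:5]=[O:7])c1>>Br[C:1]1=[CH:9][CH2:4][C@H:5](c2cccs2)[O:7][CH2:3]1`. The four-carbon molecule on the left carries a bromine on C1, an inner carbon of its chain. C1 is also bonded to the methylene end C3 and to C9, which bears one hydrogen and is bonded to the other methylene end, C4. The molecule on the right is an aldehyde: C5 bears one hydrogen, the double-bonded oxygen O7 and a thiophene ring, joined through the ring carbon next to sulfur. The step drawn here, read from left to right, is a hetero-Diels-Alder reaction of a diene with a heterodienophile. Two bonds form: C4-C5 joins one methylene end to the aldehyde carbon, and C3-O7 joins the other methylene end to the aldehyde oxygen. C5-O7 drops to a single bond. C4-C9 and C1-C3 each drop to a single bond, and C9-C1 rises to a double bond. At the saddle point the reacting atoms form a ring of six atoms, and the shape is endo. In the product, a new ring holds O7 between C3 and C5, C1 bears the bromine on the new double bond, and C5, a stereocentre as drawn, bears hydrogen, the thiophene ring, O7 and C4. The two barriers told here count from the separated molecules; in this class two molecules meet at the saddle point; all at B3LYP-D3(BJ)/def2-SVP, geometries and harmonic frequencies too, as ideal gases at 298.15 K and 1 atm each. A free energy of activation holds more than the electronic barrier: the changes in zero-point energy and thermal enthalpy, and the entropy change times minus the temperature. For this step the calculation gives 22.3 kcal/mol in electronic energy and 37.2 kcal/mol in free energy: its correction is +14.9 kcal/mol. +13.9 kcal/mol is the entropy term by itself: where two molecules moved and turned freely, one unit does so at the saddle point, and the rest has become vibration. 630 of this class's steps give a median correction of +15.1 kcal/mol; their middle four fifths span +14.2 kcal/mol to +15.9 kcal/mol; the step told here lies inside that range. On a further step of the class add 15.1 kcal/mol to the electronic barrier and keep a margin of 0.9 kcal/mol: that held in at least four of five counted steps. Tried on this step: 22.3 kcal/mol and 15.1 kcal/mol add up to 37.4 kcal/mol; the calculation gives 37.2 kcal/mol: 0.2 kcal/mol off, inside the margin.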